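Look at this step with me, class: `COc1ccc([C:10]2=[C:2](Cl)[C:5](=[O:7])[C:9](=[O:3])[O:4]2)cc1>>COc1ccc([C:10]([C:2](Cl)=[C:5]=[O:7])=[O:4])cc1.[C-:9]#[O+:3]`. On seeing these structures, the forecaster thought that the two breaking bonds would be very different in character.

The step drawn here, read from left to right, is a loss of carbon monoxide from a furan-2,3-dione to an alpha-oxoketene.

What can you read off the drawing yourself? The reactant holds a five-membered ring. Walk around it and you meet O4, C9, C5, C2, C10 and then O4 again. C9 carries O3 and C5 carries O7, so two carbonyl carbons sit side by side in the ring. The chlorine stands on C2, and the methoxyphenyl group stands on C10. Two bonds break, O4-C9 and C9-C5, and C9 leaves with O3 as carbon monoxide. You start with one molecule and finish with two. What happens in the chain left behind? O4-C10 rises to a double bond, C5-C2 rises to a double bond, and C2-C10 drops to a single bond, while in the departing unit C9-O3 rises to a triple bond. O7 stays on C5, and the chlorine stays on C2. Keep those labels in front of you.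

Now back to the forecaster. What did it make of the two bonds? The forecaster reasoned that C9-C5 would be a weak link because it joins two adjacent carbonyl carbons. That bond should have stretched the most at the transition state. The forecaster judged O4-C9 to be an ester-type bond strengthened by oxygen lone-pair donation into the carbonyl. That bond should lengthen less. How high would the climb be? The forecaster reasoned that a very stable small molecule set free would keep the barrier in check, even with two sigma bonds to break. And where on the path would the saddle point lie? The forecaster concluded that it would stand midway, with much reorganisation done and the carbon-oxygen bond still partly intact.

Now put the drawing aside and open the calculation. The optimised saddle point shows a single imaginary frequency of 192i cm-1. Take O4-C9 now: the path starts from an O4-C9 distance of 1.38 Å at the reactant end of the path and reaches an O4-C9 distance of 2.16 Å at the transition state. The forecast of 1.80 Å for O4-C9 came out 0.36 Å too short. Turn to C9-C5, where the path starts from a C9-C5 distance of 1.55 Å at the reactant end of the path and reaches a C9-C5 distance of 2.16 Å at the transition state. The forecast of 2.05 Å for C9-C5 came out 0.11 Å too short, which counts as a hit. But the guess that C9-C5 would have stretched the most does not hold: O4-C9 has lengthened more.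

You also want a height for the climb, and for that you need the convention. Unless something else is named, an energy here is an electronic energy at M06-2X/def2-TZVP on geometries from B3LYP-D3(BJ)/def2-SVP in the gas phase, and a barrier is counted from the minimum at the reactant end of the path. So how high is it? The barrier in electronic energy above the minimum at the reactant end of the path in the gas phase, always with the saddle point and the minima on both sides as optimised at B3LYP-D3(BJ)/def2-SVP, comes to 36.6 kcal/mol at B3LYP-D3(BJ)/def2-SVP, 37.6 kcal/mol at M06-2X/6-31G(d), 41.2 kcal/mol at PBE0-D3(BJ)/def2-TZVP, 40.3 kcal/mol at ωB97X-D/def2-SVP and 35.9 kcal/mol at M06-2X/def2-TZVP. The blind forecast of 32.0 kcal/mol for the barrier in electronic energy above the minimum at the reactant end of the path at M06-2X/def2-TZVP//B3LYP-D3(BJ)/def2-SVP in the gas phase came out 3.9 kcal/mol too low. And the far end of the path? The step carries a reaction energy in electronic energy between the minima at the two ends of the path at M06-2X/def2-TZVP//B3LYP-D3(BJ)/def2-SVP in the gas phase that comes to 21.1 kcal/mol.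

What do the bonds look like at the saddle point? Bond orders are Wiberg bond orders in the IAO basis and charges are IAO charges, at B3LYP-D3(BJ)/def2-SVP. The two bonds that break show a bond order of 0.19 for O4-C9 at the transition state and a bond order of 0.29 for C9-C5. The departing unit shows a bond order of 2.42 for C9-O3. In the chain left behind you find a bond order of 1.60 for O4-C10, a bond order of 1.45 for C5-C2 and a bond order of 1.13 for C2-C10. The ketene end carries a bond order of 1.98 for C5-O7.

Now follow the charges on the atoms that part company. C9 has a charge of 0.47 e on C9 at the reactant end of the path and then a charge of 0.25 e on C9 at the transition state. O4 has a charge of -0.32 e on O4 at the reactant end of the path and then a charge of -0.42 e on O4 at the transition state. C5 has a charge of 0.28 e on C5 at the reactant end of the path and then a charge of 0.42 e on C5 at the transition state.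

What moves in the imaginary mode? O4-C9 makes up 34% of the stretching of the two breaking bonds in the imaginary mode, and C9-C5 makes up 66% of the stretching of the two breaking bonds in the imaginary mode. How far have the bonds come? O4-C9 stands at 81% of its change in bond order at the transition state, and C9-C5 stands at 67% of its change in bond order. The two breaking bonds have made 74% of their change in bond order on average, with a synchronicity of 0.90 at the transition state. Along the path the bonds change in one stage, and along the path C9-C5 lags behind O4-C9. Where, then, does the saddle point lie on the path? The blind forecast that the transition state would be central does not hold: this is a late transition state.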